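I start with the drawing: `C/[N:3]=[N+:8](\C)[N-:9]c1ccccc1.CS[C:5]#[CH:2]>>CS[C:5]1=[CH:2][N:3](C)[N:8](C)[N:9]1c1ccccc1`. N3 carries a methyl group. N8 carries a methyl group and the positive charge. N9 carries a phenyl group and the negative charge. On the other molecule, C5 bears the methylthio group and C2 bears a hydrogen. I see two bonds form: N3-C2 and N9-C5. N3-N8 drops to a single bond. C5 and C2 remain joined by a double bond in the product, whose ring has five atoms.

As drawn, from left to right, this step is a 1,3-dipolar cycloaddition of an azimine to an alkyne.

How high is the climb? I begin with the forecaster's view from the structures. The forecaster thought the three-nitrogen dipole was little stabilized. The forecaster reasoned that the sulfur-bearing alkyne was polarized and reasonably reactive. The forecaster expected both features to ease the climb. Some cost should come from the phenyl and methyl groups approaching the alkyne's substituents.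

And how much energy should the step release? The forecaster expected a clear release from turning a nitrogen-nitrogen double bond and one carbon-carbon pi bond into two new sigma bonds. The forecaster reasoned that three adjacent substituted nitrogens would repel through their lone pairs. It expected that repulsion to trim the release.

Now I need real energies. Unless something else is named, an energy here is an electronic energy at ωB97M-V/def2-TZVP on geometries from B3LYP-D3(BJ)/def2-SVP in the gas phase, and a barrier is counted from the separated molecules.

I commit to the bare electronic energy as my starting value. The calculation gives a barrier in electronic energy above the separated molecules at ωB97M-V/def2-TZVP//B3LYP-D3(BJ)/def2-SVP in the gas phase that comes to 11.7 kcal/mol. The blind forecast of 16.0 kcal/mol for the barrier in electronic energy above the separated molecules at ωB97M-V/def2-TZVP//B3LYP-D3(BJ)/def2-SVP in the gas phase came out 4.3 kcal/mol too high.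

I go on to the next kind of energy. With zero-point energy included, I have a barrier in electronic energy with zero-point energy above the separated molecules at ωB97M-V/def2-TZVP//B3LYP-D3(BJ)/def2-SVP in the gas phase that comes to 12.7 kcal/mol.

The enthalpy of activation is the heat content of the saddle point minus that of the starting point, with vibrational and thermal motion included. For enthalpy I write down a barrier in enthalpy above the separated molecules at ωB97M-V/def2-TZVP//B3LYP-D3(BJ)/def2-SVP in the gas phase that comes to 12.3 kcal/mol.

The harmonic treatment brings a barrier in free energy (harmonic, 1 atm) above the separated molecules at ωB97M-V/def2-TZVP//B3LYP-D3(BJ)/def2-SVP in the gas phase that comes to 25.4 kcal/mol. Handling the low modes after Grimme brings a barrier in free energy (low modes after Grimme, 1 atm) above the separated molecules at ωB97M-V/def2-TZVP//B3LYP-D3(BJ)/def2-SVP in the gas phase that comes to 26.2 kcal/mol. Changing the standard state of the harmonic treatment brings a barrier in free energy (harmonic, 1 M) above the separated molecules at ωB97M-V/def2-TZVP//B3LYP-D3(BJ)/def2-SVP in the gas phase that comes to 23.5 kcal/mol. Making both changes leaves a barrier in free energy (low modes after Grimme, 1 M) above the separated molecules at ωB97M-V/def2-TZVP//B3LYP-D3(BJ)/def2-SVP in the gas phase that comes to 24.3 kcal/mol.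

So far my zero has been the separated molecules. I now move it to the complex, the minimum at the reactant end of the path. From there I have a barrier in electronic energy above the complex of the two partners at ωB97M-V/def2-TZVP//B3LYP-D3(BJ)/def2-SVP in the gas phase that comes to 19.8 kcal/mol. In free energy I have a barrier in free energy (low modes after Grimme, 1 M) above the complex of the two partners at ωB97M-V/def2-TZVP//B3LYP-D3(BJ)/def2-SVP in the gas phase that comes to 21.1 kcal/mol.

How far apart do the two zeros lie? Counted from the complex of the two partners the barrier in electronic energy at B3LYP-D3(BJ)/def2-SVP in the gas phase is 11.8 kcal/mol higher than counted from the separated molecules. One caution: in a basis of this size each partner borrows the other's basis functions once the two are close, which lowers the complex and the transition state by a few kcal/mol against the separated molecules (basis-set superposition).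

That settles the starting point. Now I follow the step to its end.

The step has a reaction energy in electronic energy between the minima at the two ends of the path at ωB97M-V/def2-TZVP//B3LYP-D3(BJ)/def2-SVP in the gas phase that comes to -56.5 kcal/mol. The path also has a reaction energy in electronic energy between the minima at the two ends of the path at B3LYP-D3(BJ)/def2-SVP in the gas phase that comes to -54.1 kcal/mol. The two sides have a reaction energy in electronic energy between the separate, relaxed molecules of the two sides at ωB97M-V/def2-TZVP//B3LYP-D3(BJ)/def2-SVP in the gas phase that comes to -65.9 kcal/mol. The blind forecast of -42.0 kcal/mol for the reaction energy in electronic energy between the separate, relaxed molecules of the two sides at ωB97M-V/def2-TZVP//B3LYP-D3(BJ)/def2-SVP in the gas phase came out 23.9 kcal/mol too high.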